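`C[C:9]1(C)[CH:6]=[C:2](c2ccc(F)cc2)[CH:4]=[CH:8][S:3]1>>C[C:9](C)=[CH:6]/[C:2](c1ccc(F)cc1)=[CH:4]\[CH:8]=[S:3]`

`C[C:9]1(C)[CH:6]=[C:2](c2cc(F)cc(F)c2)[CH:4]=[CH:8][S:3]1>>C[C:9](C)=[CH:6]/[C:2](c1cc(F)cc(F)c1)=[CH:4]\[CH:8]=[S:3]`

Taken from left to right as drawn, the one reaction is a six-electron ring opening of a 2H-thiopyran, in which the bond from sulfur to the saturated ring carbon breaks, to an open-chain thiocarbonyl compound with a cis middle double bond and so is the other.

Both the 4-fluorophenyl member and the 3,5-difluorophenyl member have the same kind of starting material on the left-hand side: a six-membered sulfur ring with two methyl groups on one ring carbon. That carbon is C9, and it is bonded to S3 and C6. Walking round the ring from C9, a chemist at the drawing meets C6, C2, C4, C8 and S3, with double bonds at C6-C2 and C4-C8. On the right-hand side of each member the sulfur ring is gone, and the same atoms form an open chain with sulfur at one end and the carbon bearing the two methyl groups at the other. The S3-C9 bond breaks. S3-C8 rises to a double bond, and that is the thiocarbonyl end of the chain. C9-C6 rises to a double bond, and so does C2-C4. C6-C2 drops to a single bond, and C4-C8 drops to a single bond.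

The one group that changes from member to member is the group on C2. The 4-fluorophenyl member has a phenyl ring with one fluorine there; the 3,5-difluorophenyl member has a phenyl ring with two. On both sides of each reaction this group stands directly on C2, an atom whose bonds change, and next to C6 and C4. The fluorines stand further off, on the phenyl ring.

Right-hand side less left-hand side, taken between the reactant and the product, each at its lowest located minimum: that is either member's reaction energy; reaction energies are ranked with their signs, the more negative being the lower, and not ranked at 1.0 kcal/mol or less apart; neither the kind of energy nor the level changes: each number is an electronic reaction energy at B3LYP-D3(BJ)/def2-SVP; in the solvent model no structure is relaxed again: reactants and products stand as optimised in the gas phase.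

In the gas phase the reaction energy of the 4-fluorophenyl member is 14.3 kcal/mol and that of the 3,5-difluorophenyl member 13.2 kcal/mol; the 3,5-difluorophenyl member's reaction energy is the lower of the two, by 1.1 kcal/mol.

The 4-fluorophenyl member's reaction energy in a conductor-like polarizable continuum model of acetonitrile amounts to 12.9 kcal/mol, the 3,5-difluorophenyl member's to 11.7 kcal/mol; the 3,5-difluorophenyl member's reaction energy is the lower of the two, by 1.2 kcal/mol.

On paper, the 3,5-difluorophenyl member's reaction forwards and the 4-fluorophenyl member's backwards add up to an exchange, whose energy is the 3,5-difluorophenyl member's reaction energy less the 4-fluorophenyl member's.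

The step from the gas phase to the conductor-like model of acetonitrile changes the reaction energy of the 4-fluorophenyl member by -1.4 kcal/mol and that of the 3,5-difluorophenyl member by -1.5 kcal/mol; the difference was -1.1 kcal/mol and becomes -1.2 kcal/mol: a change of 0.1 kcal/mol.

For 222 pairs from 205 reactions of the class, signs aside, the median is 1.5 kcal/mol for a reaction energy's shift and 0.6 kcal/mol for a difference's change, and 1.3 kcal/mol bounds the change in eight pairs out of ten; a lower member is named in the gas phase in 181 pairs; in the conductor-like model of acetonitrile that member stays lower in 173, gives way in none, and the call is too close in 8; this pair is part of that count.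

In the case of one more pair from this class, the difference in the conductor-like model of acetonitrile can be put equal to the one in the gas phase, a rule that is off by 1.3 kcal/mol or less eight times out of ten; the lower member stays the lower in 173 of 181 pairs that can be ranked; the 0.6 kcal/mol of a difference compares with 1.5 kcal/mol for a reaction energy on its own: at least double; agreement between the two settings is counted; the accuracy of the continuum model is a separate matter.

Carried over unchanged, this pair's difference would be off by 0.1 kcal/mol, within the 1.3 kcal/mol allowed; the 3,5-difluorophenyl member stays the lower member, in the gas phase and in the conductor-like model of acetonitrile.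

How often such an estimate holds was counted on some computed cases of the class; for further cases it may hold less often.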